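How high is the barrier of the step `Cc1ccc([C:5]2=[C:8](Cl)[C@H:4]3CC[C@@H:2]2[C:6]3=[O:3])cc1>>Cc1ccc([C:5]2=[CH:2]CC[CH:4]=[C:8]2Cl)cc1.[C-:6]#[O+:3]`, and what exactly does that number mean?

In the reactant, C5 carries the methylphenyl group and C8 carries the chlorine, and a double bond joins these two atoms. C2 is bonded to C5, C4 is bonded to C8, and both are bridgeheads, linked on one side by a chain of two methylene groups. On the other side, the carbonyl carbon C6 spans them as a one-carbon bridge, with O3 on it. As drawn, C2-C6 and C4-C6 break. C4-C8 and C5-C2 each rise to a double bond, and C8-C5 drops to a single bond. C6-O3 goes from the double bond of the ketone to the triple bond of `[C-]#[O+]`, and the ring remains as `Cc1ccc(C2=CCCC=C2Cl)cc1`, still bearing both substituents.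

As drawn, from left to right, this step is a cheletropic loss of carbon monoxide from a cyclic ketone to a diene.

The forecaster pictured one thermally allowed motion with no intermediate. The forecaster reasoned that the compressed one-carbon bridge should make the loss of C6 easy. It reasoned that the aryl group and the chlorine should stabilise the forming diene and shave the barrier further. The forecaster expected the step to run downhill, since the opened frame, the conjugated diene and the triple bond of carbon monoxide should outweigh the two carbon-carbon bonds lost.

For the numbers, the level is ωB97M-V/def2-TZVP//B3LYP-D3(BJ)/def2-SVP in the gas phase and the energies are given in electronic energy, unless something else is named; a barrier is counted from the reactant at its lowest located minimum. The calculation gives this step a 39.2 kcal/mol barrier in electronic energy above the reactant at its lowest located minimum at ωB97M-V/def2-TZVP//B3LYP-D3(BJ)/def2-SVP in the gas phase. On the height of this climb, the blind forecast of 22.0 kcal/mol for the barrier in electronic energy above the reactant at its lowest located minimum at ωB97M-V/def2-TZVP//B3LYP-D3(BJ)/def2-SVP in the gas phase lies 17.2 kcal/mol under the calculated value.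

That value is one of several for the same saddle point: with the saddle point and the minima on both sides kept as optimised at B3LYP-D3(BJ)/def2-SVP, the barrier in electronic energy above the reactant at its lowest located minimum in the gas phase comes to 36.9 kcal/mol at B3LYP-D3(BJ)/def2-SVP, 43.7 kcal/mol at PBE0-D3(BJ)/def2-SVP, 41.0 kcal/mol at PBE0-D3(BJ)/def2-TZVP, 41.6 kcal/mol at ωB97X-D/6-311+G(d,p) and 39.2 kcal/mol at ωB97M-V/def2-TZVP. Taking the geometry's own level as the reference, in electronic energy in the gas phase, the change from B3LYP-D3(BJ)/def2-SVP to PBE0-D3(BJ)/def2-SVP//B3LYP-D3(BJ)/def2-SVP raises the barrier, counted from the reactant at its lowest located minimum, by 6.8 kcal/mol. Likewise, in electronic energy in the gas phase, the change from B3LYP-D3(BJ)/def2-SVP to PBE0-D3(BJ)/def2-TZVP//B3LYP-D3(BJ)/def2-SVP raises the barrier, counted from the reactant at its lowest located minimum, by 4.2 kcal/mol. In a third comparison, in electronic energy in the gas phase, the change from B3LYP-D3(BJ)/def2-SVP to ωB97X-D/6-311+G(d,p)//B3LYP-D3(BJ)/def2-SVP raises the barrier, counted from the reactant at its lowest located minimum, by 4.7 kcal/mol.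

Two continuum models for each of two solvents come last. Going from the gas phase to a conductor-like polarizable continuum model of acetonitrile at B3LYP-D3(BJ)/def2-SVP, in electronic energy, raises the barrier, counted from the reactant at its lowest located minimum, by 1.2 kcal/mol, while going from the gas phase to the SMD (solvation model based on density) continuum model of acetonitrile at B3LYP-D3(BJ)/def2-SVP, in electronic energy, raises the barrier, counted from the reactant at its lowest located minimum, by 2.3 kcal/mol. For the second solvent, going from the gas phase to a conductor-like polarizable continuum model of toluene at B3LYP-D3(BJ)/def2-SVP, in electronic energy, moves the barrier, counted from the reactant at its lowest located minimum, by 0.7 kcal/mol, which counts as about the same, and going from the gas phase to the SMD (solvation model based on density) continuum model of toluene at B3LYP-D3(BJ)/def2-SVP, in electronic energy, raises the barrier, counted from the reactant at its lowest located minimum, by 1.9 kcal/mol.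

Now to where the step leads. The step has a 7.6 kcal/mol reaction energy in electronic energy between the minima at the two ends of the path at ωB97M-V/def2-TZVP//B3LYP-D3(BJ)/def2-SVP in the gas phase. It shows a 10.5 kcal/mol reaction energy in electronic energy between the minima at the two ends of the path at B3LYP-D3(BJ)/def2-SVP in the gas phase. It carries a 9.6 kcal/mol reaction energy in electronic energy between the separate, relaxed molecules of the two sides at ωB97M-V/def2-TZVP//B3LYP-D3(BJ)/def2-SVP in the gas phase. The blind forecast of -17.0 kcal/mol for the reaction energy in electronic energy between the separate, relaxed molecules of the two sides at ωB97M-V/def2-TZVP//B3LYP-D3(BJ)/def2-SVP in the gas phase lies 26.6 kcal/mol under the calculated value.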